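The forecaster had before it the two drawn molecules, the list of bonds that change, and the method to be used. It had no geometry, no energy and no bond order. The case is the reaction `[H]/[N:3]=[C:6](\C)C(C)C.[H]/N=[CH:1]/[NH2:9]>>CC(C)[CH:6](C)[NH2:3].N=[C:1]=[NH:9]`, and partner A is `[H]/N=[CH:1]/[NH2:9]`, which bears C1, H9, H1 and N9, and partner B is `[H]/[N:3]=[C:6](\C)C(C)C`, which bears N3 and C6. As drawn, two hydrogens change places between the molecules. H1 leaves C1 and goes to C6: C1-H1 breaks and C6-H1 forms. H9 leaves N9 and goes to N3: N9-H9 breaks and N3-H9 forms. What remains of the one molecule is `N=[C:1]=[NH:9]`, and the other becomes the amine `CC(C)[CH:6](C)[NH2:3]`. The atoms C1, H1, C6, N3, H9 and N9 close a ring of six at the transition state.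

From these structures the forecaster reasoned that both hydrogens would be in flight at once within that ring. It expected the transfer from carbon to carbon to be the costly part of the step, since a hydrogen would have to leave the amidine carbon and arrive at a carbon that already carries a methyl and an isopropyl group. The forecaster judged the cumulated product to be a less comfortable arrangement than the amidine that it replaces. The shift from nitrogen to nitrogen was thought to be much easier, since both nitrogens should be basic enough to share a proton between them. The forecaster assumed the two sides of the reaction to lie close in energy. Its barrier was expected to follow from these costs. On geometry, the forecaster pictured H1 roughly midway between its two carbons, with a long distance to C6, and it pictured H9 closer to its destination N3. The forecaster concluded that a profile so close to symmetric, with both hydrogens partly moved, should place the transition state centrally.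

The geometry comes first. For the hydrogen between the two carbons, the optimised saddle point has a C6-H1 distance of 1.51 Å at the transition state, beside a C1-H1 distance of 1.25 Å. On this contact to C6, the forecast of 1.45 Å for C6-H1 is 0.06 Å shorter than the calculated value and counts as a hit. The hydrogen between the nitrogens stands at an N3-H9 distance of 1.10 Å and an N9-H9 distance of 1.60 Å. The forecast of 1.25 Å for N3-H9 is 0.15 Å longer than the calculated value and counts as a hit. The structure is a true saddle point with a single imaginary frequency of 651i cm-1.

How far each bond has come is a question of bond orders, and a convention is needed: by bond order is meant the Wiberg bond order in the IAO basis, by charge the IAO charge, at B3LYP-D3(BJ)/def2-SVP. For the pair of bonds at H9, N9-H9 has made 75% of its change in bond order at the transition state, and N3-H9 has made 73% of its change in bond order. For the pair at H1, C1-H1 has made 36% of its change in bond order, and C6-H1 has made 35% of its change in bond order. Over the whole set, on average the four forming and breaking bonds stand at 54% of their change in bond order. As to where the saddle point lies between the two ends, the blind forecast that the transition state would be central holds: the transition state is central.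

The energies remain, and they too need their convention: unless something else is named, an energy here is an electronic energy at ωB97M-V/def2-TZVP on geometries from B3LYP-D3(BJ)/def2-SVP in the gas phase, and a barrier is counted from the separated molecules. A split of the climb into the cost of deforming each molecule and what they recover on contact is available at the level of the geometry, where the 90.7 kcal/mol of electronic energy to distort partner A, the 11.8 kcal/mol of electronic energy to distort partner B and the electronic interaction energy of -68.3 kcal/mol between them add up to the barrier of 34.2 kcal/mol in electronic energy above the separated molecules at B3LYP-D3(BJ)/def2-SVP in the gas phase. The two sides of the reaction are separated by a 4.4 kcal/mol reaction energy in electronic energy between the separate, relaxed molecules of the two sides at ωB97M-V/def2-TZVP//B3LYP-D3(BJ)/def2-SVP in the gas phase. For the climb itself the calculation gives a barrier in electronic energy above the separated molecules at ωB97M-V/def2-TZVP//B3LYP-D3(BJ)/def2-SVP in the gas phase that comes to 45.4 kcal/mol. Set against this value, the blind forecast of 36.0 kcal/mol for the barrier in electronic energy above the separated molecules at ωB97M-V/def2-TZVP//B3LYP-D3(BJ)/def2-SVP in the gas phase lies 9.4 kcal/mol under the calculated value.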